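`CO/[CH:9]=[CH:1]/[CH:5]=[CH2:3].O=C1C=C(F)C(=O)[CH:7]=[CH:6]1`

A methoxy group sits on C9, one end of an open four-carbon chain, and C3 at the opposite end is an unsubstituted methylene end. The ring carbons C6 and C7 each carry one hydrogen, and each stands next to a ring carbonyl carbon; the fluorine sits on the other carbon-carbon double bond of that ring. The step as drawn is `CO/[CH:9]=[CH:1]/[CH:5]=[CH2:3].O=C1C=C(F)C(=O)[CH:7]=[CH:6]1>>CO[C@H:9]1[CH:1]=[CH:5][CH2:3][C@@H:6]2C(=O)C=C(F)C(=O)[C@H:7]12`. The step drawn here, read from left to right, is a Diels-Alder reaction. Two bonds form, C3-C6 and C9-C7, and they close a new six-membered ring that holds the methoxy-bearing carbon C9. C3-C5 drops to a single bond, C1-C9 drops to a single bond, and C6-C7 drops to a single bond, while C5-C1 rises to a double bond. The fluorinated ring is fused to the new ring at C6 and C7, and both of its carbonyl groups and its fluorine are carried into the product.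

The saddle point of this step and the minima on both sides were optimised at B3LYP-D3(BJ)/def2-SVP. At the saddle point the reacting atoms form a ring of six atoms, and the transition state is exo. The levels B3LYP/def2-SVP, M06-2X/def2-TZVP and ωB97M-V/def2-TZVP are single points on those same structures. How high is the barrier of this one saddle point at each of these levels? How far apart do the levels put it, and what energy does each assign to the step as a whole? The setting, unless another is named: electronic energy, B3LYP-D3(BJ)/def2-SVP, the gas phase; a barrier is measured from the separated molecules.

The first of the other levels keeps the basis set of the geometry's own level. For that level, going from B3LYP-D3(BJ)/def2-SVP to B3LYP/def2-SVP//B3LYP-D3(BJ)/def2-SVP, in electronic energy in the gas phase, raises the barrier, counted from the separated molecules, by 11.6 kcal/mol. The remaining two levels share a basis set with each other, and it differs from the one used for the geometry. For the first of this pair, going from B3LYP-D3(BJ)/def2-SVP to M06-2X/def2-TZVP//B3LYP-D3(BJ)/def2-SVP, in electronic energy in the gas phase, raises the barrier, counted from the separated molecules, by 6.7 kcal/mol. For the second, going from B3LYP-D3(BJ)/def2-SVP to ωB97M-V/def2-TZVP//B3LYP-D3(BJ)/def2-SVP, in electronic energy in the gas phase, raises the barrier, counted from the separated molecules, by 7.5 kcal/mol.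

With the shifts stated, the barriers themselves can be taken level by level. The starting figure is a barrier in electronic energy above the separated molecules at B3LYP-D3(BJ)/def2-SVP in the gas phase that comes to 6.6 kcal/mol. The single point with the shared basis set gives a barrier in electronic energy above the separated molecules at B3LYP/def2-SVP//B3LYP-D3(BJ)/def2-SVP in the gas phase that comes to 18.2 kcal/mol. The next single point yields a barrier in electronic energy above the separated molecules at M06-2X/def2-TZVP//B3LYP-D3(BJ)/def2-SVP in the gas phase that comes to 13.3 kcal/mol. The final single point gives a barrier in electronic energy above the separated molecules at ωB97M-V/def2-TZVP//B3LYP-D3(BJ)/def2-SVP in the gas phase that comes to 14.1 kcal/mol.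

The same four levels also assign an energy to the whole step, from the two starting molecules to the fused product. The geometry's own level has a reaction energy of -37.0 kcal/mol in electronic energy between the separate, relaxed molecules of the two sides at B3LYP-D3(BJ)/def2-SVP in the gas phase. The single point with the shared basis set returns a reaction energy of -26.1 kcal/mol in electronic energy between the separate, relaxed molecules of the two sides at B3LYP/def2-SVP//B3LYP-D3(BJ)/def2-SVP in the gas phase. From the next level the calculation arrives at a reaction energy of -36.4 kcal/mol in electronic energy between the separate, relaxed molecules of the two sides at M06-2X/def2-TZVP//B3LYP-D3(BJ)/def2-SVP in the gas phase. The remaining level closes the series with a reaction energy of -39.5 kcal/mol in electronic energy between the separate, relaxed molecules of the two sides at ωB97M-V/def2-TZVP//B3LYP-D3(BJ)/def2-SVP in the gas phase.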